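What has to be made and broken in `CO[C:9]1=[N:8][C@H:1](C(=O)N(C)C)[CH2:4]1>>CO[C:9](/[N:8]=[CH:1]\C(=O)N(C)C)=[CH2:4]`? C4-C1 breaks. C4-C9 rises to a double bond. N8-C1 rises to a double bond. C9-N8 drops to a single bond.

I check the ring. C1, N8, C9 and C4 make a four-membered ring in the reactant, with the methoxy group on C9 and the dimethylamide group on C1. In the product that ring is gone, and C4 is a methylene end on C9. As drawn, from left to right, this step is a four-electron ring opening of a 1-azetine.

Now I fix the geometries. The saddle point and the minima on both sides were optimised at B3LYP-D3(BJ)/def2-SVP, and every other level I use is a single point on those geometries. Two questions stay open. How high is the barrier at each level? How far does each barrier stand from the one at the geometry's own level?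

What follows is electronic energy at B3LYP-D3(BJ)/def2-SVP in the gas phase wherever nothing else is named, with each barrier counted from the reactant at its lowest located minimum. I start there. The calculation gives a 36.5 kcal/mol barrier in electronic energy above the reactant at its lowest located minimum at B3LYP-D3(BJ)/def2-SVP in the gas phase. For the two sides of the step I note a 4.8 kcal/mol reaction energy in electronic energy between the separate, relaxed molecules of the two sides at B3LYP-D3(BJ)/def2-SVP in the gas phase. That pair is my reference.

I take the next level. On those same geometries I get a 36.8 kcal/mol barrier in electronic energy above the reactant at its lowest located minimum at B3LYP-D3(BJ)/6-31G(d)//B3LYP-D3(BJ)/def2-SVP in the gas phase. Beside it I write a 5.9 kcal/mol reaction energy in electronic energy between the separate, relaxed molecules of the two sides at B3LYP-D3(BJ)/6-31G(d)//B3LYP-D3(BJ)/def2-SVP in the gas phase. Going from B3LYP-D3(BJ)/def2-SVP to B3LYP-D3(BJ)/6-31G(d)//B3LYP-D3(BJ)/def2-SVP, in electronic energy in the gas phase, moves the barrier, counted from the reactant at its lowest located minimum, by 0.3 kcal/mol, which counts as about the same.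

What is the barrier at the level after that? I find a 37.9 kcal/mol barrier in electronic energy above the reactant at its lowest located minimum at B3LYP/6-31G(d)//B3LYP-D3(BJ)/def2-SVP in the gas phase. The two sides are separated by a 7.6 kcal/mol reaction energy in electronic energy between the separate, relaxed molecules of the two sides at B3LYP/6-31G(d)//B3LYP-D3(BJ)/def2-SVP in the gas phase. Going from B3LYP-D3(BJ)/def2-SVP to B3LYP/6-31G(d)//B3LYP-D3(BJ)/def2-SVP, in electronic energy in the gas phase, raises the barrier, counted from the reactant at its lowest located minimum, by 1.4 kcal/mol.

I move on. The computed value is a 40.2 kcal/mol barrier in electronic energy above the reactant at its lowest located minimum at PBE0-D3(BJ)/def2-SVP//B3LYP-D3(BJ)/def2-SVP in the gas phase. With it comes an 11.2 kcal/mol reaction energy in electronic energy between the separate, relaxed molecules of the two sides at PBE0-D3(BJ)/def2-SVP//B3LYP-D3(BJ)/def2-SVP in the gas phase. Going from B3LYP-D3(BJ)/def2-SVP to PBE0-D3(BJ)/def2-SVP//B3LYP-D3(BJ)/def2-SVP, in electronic energy in the gas phase, raises the barrier, counted from the reactant at its lowest located minimum, by 3.7 kcal/mol.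

I go one level further. I note a 42.6 kcal/mol barrier in electronic energy above the reactant at its lowest located minimum at ωB97X-D/def2-SVP//B3LYP-D3(BJ)/def2-SVP in the gas phase. The step as drawn has an 11.7 kcal/mol reaction energy in electronic energy between the separate, relaxed molecules of the two sides at ωB97X-D/def2-SVP//B3LYP-D3(BJ)/def2-SVP in the gas phase. Going from B3LYP-D3(BJ)/def2-SVP to ωB97X-D/def2-SVP//B3LYP-D3(BJ)/def2-SVP, in electronic energy in the gas phase, raises the barrier, counted from the reactant at its lowest located minimum, by 6.1 kcal/mol.

One level remains. The saddle point stands at a 40.8 kcal/mol barrier in electronic energy above the reactant at its lowest located minimum at M06-2X/6-311+G(d,p)//B3LYP-D3(BJ)/def2-SVP in the gas phase. For the two sides I write down a 9.6 kcal/mol reaction energy in electronic energy between the separate, relaxed molecules of the two sides at M06-2X/6-311+G(d,p)//B3LYP-D3(BJ)/def2-SVP in the gas phase. Going from B3LYP-D3(BJ)/def2-SVP to M06-2X/6-311+G(d,p)//B3LYP-D3(BJ)/def2-SVP, in electronic energy in the gas phase, raises the barrier, counted from the reactant at its lowest located minimum, by 4.3 kcal/mol.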